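`COC[CH2:1][OH:5].C[CH:6]=[O:7]>>COC[CH:1]=[O:5].C[CH2:6][OH:7]`

`Brc1ccc([CH2:1][OH:5])cc1.C[CH:6]=[O:7]>>Brc1ccc([CH:1]=[O:5])cc1.C[CH2:6][OH:7]`

Each of the two reactions drawn here, read from left to right, is an uncatalysed transfer of two hydrogens from an alcohol to a carbonyl group.

The single change between the two structures is the group on C1: a methoxymethyl group in the methoxymethyl member, a 4-bromophenyl group in the 4-bromophenyl member. Each alcohol is a primary one. C1 carries the hydroxyl oxygen O5 with its hydrogen H5, the hydrogen H1, a second hydrogen that has no label, and the changed group. In the methoxymethyl member that group is a methylene carbon joined to a methoxy oxygen, and the alcohol is methoxyethanol. In the 4-bromophenyl member it is a benzene ring with bromine on the ring carbon opposite the one joined to C1, and the alcohol is a bromobenzyl alcohol. The partner in both members is acetaldehyde, with the carbonyl carbon C6 and the carbonyl oxygen O7. In both members H1-C6 forms and H5-O7 forms; H1-C1 breaks and O5-H5 breaks. C1-O5 rises to a double bond, and C6-O7 drops to a single bond. The changed group sits directly on C1, one of the atoms that loses a bond, and the methoxy oxygen and the bromine keep their bonds as drawn. The products are methoxyacetaldehyde in the methoxymethyl member, a bromobenzaldehyde in the 4-bromophenyl member, and ethanol in both.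

The zero of both barriers is the separated molecules; the energies at both levels rest on the geometries optimised at B3LYP-D3(BJ)/def2-SVP; no lower barrier is named where the two lie within 1.0 kcal/mol; all barriers here are electronic energies in the gas phase.

The methoxymethyl member comes to a barrier of 26.1 kcal/mol at B3LYP/def2-SVP, the 4-bromophenyl member to one of 22.7 kcal/mol: the 4-bromophenyl member has the lower one, by 3.4 kcal/mol.

At B3LYP-D3(BJ)/def2-SVP, the methoxymethyl member has a barrier of 22.2 kcal/mol and the 4-bromophenyl member one of 17.4 kcal/mol; between the two lies a gap of 4.8 kcal/mol, the 4-bromophenyl member being the lower.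

With the change of level the methoxymethyl member's barrier moves by -3.9 kcal/mol and the 4-bromophenyl member's by -5.3 kcal/mol; with its sign, as the 4-bromophenyl member's barrier less the methoxymethyl member's, the gap reads -3.4 kcal/mol and then -4.8 kcal/mol: a move of 1.4 kcal/mol.

For the 250 pairs counted in this class, which 226 reactions make up, a barrier's move has a median size of 5.2 kcal/mol, a gap's move one of 0.6 kcal/mol, and eight of ten gaps move by no more than 1.2 kcal/mol; the order that is called at B3LYP/def2-SVP, in 144 pairs, stands at B3LYP-D3(BJ)/def2-SVP in 111, is turned round in none and is too close to call in 33; this pair is one of those counted.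

With a further pair of the class in view, the gap at B3LYP-D3(BJ)/def2-SVP is usually found within 1.2 kcal/mol of the gap at B3LYP/def2-SVP; a single barrier is another matter: its median move, 5.2 kcal/mol, is at least twice the gap's, 0.6 kcal/mol; how true either level is lies outside these numbers.

The gap of this pair moves by 1.4 kcal/mol, which lies beyond the 1.2 kcal/mol of eight in ten; and the order stands: the lower barrier is the 4-bromophenyl member's at B3LYP/def2-SVP and at B3LYP-D3(BJ)/def2-SVP.

How often such an estimate holds was counted on some computed cases of the class; for further cases it may hold less often.

B3LYP-D3(BJ)/def2-SVP puts the barriers too low: on the same geometries ωB97M-V/def2-TZVP gives 30.7 kcal/mol for the methoxymethyl member and 26.7 kcal/mol for the 4-bromophenyl member.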